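Look at the drawing first: `C[C:1](=[CH2:3])/[CH:6]=[C:4](/Cl)[CH3:8]>>C/[C:1]([CH3:3])=[CH:6]/[C:4](Cl)=[CH2:8]`. C4 carries a chlorine and the methyl carbon C8, and it is double-bonded to C6. C6 sits between C4 and C1 and carries one hydrogen. C1 carries a methyl group and the methylene end C3. So one end of this chain is a methyl group on the chlorine-bearing carbon, and the other end is a bare methylene.

As drawn, from left to right, this step is a [1,5]-sigmatropic hydrogen shift.

H8 must leave C8 and land on C3, so H8-C8 breaks and H8-C3 forms. In the same step C1-C3 and C4-C6 each drop to a single bond, and C6-C1 and C8-C4 each rise to a double bond.

From these structures the forecaster reasoned that H8, C8, C4, C6, C1 and C3 would close a cyclic array of electrons at the transition state. It argued that the making and the breaking at H8 would be coupled through that one electron flow, so that neither bond should lead. The forecaster concluded that the shift would run as a single concerted event with one transition state and no plateau. The driving force should be small, and the transition state should then sit near the middle of the path. The forecaster guessed a barrier by comparison with pentadiene-like chains.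

Now the calculation. Unless something else is named, barriers are counted from the minimum at the reactant end of the path and given in electronic energy, in the gas phase, at B3LYP-D3(BJ)/def2-SVP. Bond orders are Wiberg bond orders in the IAO basis.

Watch H8-C3 and H8-C8 from here on: the point at 3% of the stretch of the path in which the bonds change has an electronic energy at B3LYP-D3(BJ)/def2-SVP in the gas phase of 15.8 kcal/mol above the minimum at the reactant end of the path, with 2.05 Å for H8-C3 (bond order 0.05), 1.11 Å for H8-C8 (0.89).

Where does the transition state lie? 51% of the stretch of the path in which the bonds change lies before the transition state. The blind forecast that the transition state would be central holds: judged by how far the bond changes have come at the transition state, 50% on average (under 40% early, over 60% late), the transition state is central; the per cent of the stretch says where it lies on the way, which is another measure.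

And what do H8-C3 and H8-C8 look like there? The point at 51% of the stretch of the path in which the bonds change has an electronic energy at B3LYP-D3(BJ)/def2-SVP in the gas phase of 33.9 kcal/mol above the minimum at the reactant end of the path, with 1.44 Å for H8-C3 (bond order 0.46), 1.43 Å for H8-C8 (0.46).

Do these two bonds change together or one after the other? The blind forecast that the two bonds would change together along the path holds: along the path H8-C8 and H8-C3 change together. In numbers, H8-C8 has made half of its change by 50% of the stretch of the path in which the bonds change, and H8-C3 has made half of its change by 51% of that stretch. At the transition state, H8-C8 and H8-C3 are about equally far along at the transition state.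

The blind forecast that the path would run in one stage holds: the path runs in one stage.

How high is that top? The calculation finds a 38.4 kcal/mol barrier at ωB97M-V/def2-TZVP//B3LYP-D3(BJ)/def2-SVP in the gas phase, in electronic energy, above the minimum at the reactant end of the path. On the path itself it finds a 33.9 kcal/mol barrier at B3LYP-D3(BJ)/def2-SVP in the gas phase, in electronic energy, above the minimum at the reactant end of the path. The blind forecast of 36.0 kcal/mol for the barrier in electronic energy above the minimum at the reactant end of the path at B3LYP-D3(BJ)/def2-SVP in the gas phase proved 2.1 kcal/mol too high.

Beyond the top, look again at H8-C3 and H8-C8: the point at 77% of the stretch of the path in which the bonds change has an electronic energy at B3LYP-D3(BJ)/def2-SVP in the gas phase of 21.8 kcal/mol above the minimum at the reactant end of the path, with 1.13 Å for H8-C3 (bond order 0.83), 1.82 Å for H8-C8 (0.11). The point at 77% of that stretch is not the path's end: its energy stands 21.6 kcal/mol above the minimum at the product end of the path. The step as a whole comes out with a reaction energy of 0.2 kcal/mol at B3LYP-D3(BJ)/def2-SVP in the gas phase, in electronic energy, between the minima at the two ends of the path.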